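`C=[CH:4][CH:2]=O.N[NH2:5]`

Four atoms carry the whole change, and at the saddle point they form a ring of four atoms: H5, C4, C2 and N5. What has to be known about them? Start with the drawn structures. In `C=[CH:4][CH:2]=O` the formyl carbon C2 is bonded to the vinyl carbon C4. In `N[NH2:5]` the nitrogen N5 bears H5. The products are `C=[CH2:4]` and `N[NH:5][CH:2]=O`. Reading one side against the other, the bond N5-C2 forms and the bond H5-C4 forms, while N5-H5 breaks and C2-C4 breaks. Two bonds form and two break, all in the same step: the formyl group passes from carbon to nitrogen, and the hydrogen goes the opposite way.

The structures say which bonds change; they are silent on the price. How high is the saddle point above the two molecules taken apart? And how far does the answer depend on the level that is asked? A number means nothing until its convention is fixed. Here, energies are given in electronic energy at B3LYP-D3(BJ)/def2-SVP in the gas phase, unless something else is named, and a barrier is counted from the separated molecules. The saddle point and the minima on both sides were optimised at that level; the other levels are single points on those structures.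

The geometry's own level comes first, and for it the calculation finds a barrier in electronic energy above the separated molecules at B3LYP-D3(BJ)/def2-SVP in the gas phase that comes to 51.4 kcal/mol. What lies on the far side of the step? The same level yields a reaction energy of -17.6 kcal/mol in electronic energy between the separate, relaxed molecules of the two sides at B3LYP-D3(BJ)/def2-SVP in the gas phase.

The next name differs from this one only by the dispersion term. What is the barrier once that term is left out? The single points give a barrier in electronic energy above the separated molecules at B3LYP/def2-SVP//B3LYP-D3(BJ)/def2-SVP in the gas phase that comes to 55.6 kcal/mol. Stated as a difference, at B3LYP-D3(BJ)/def2-SVP, in electronic energy, the D3(BJ) dispersion term lowers the barrier, counted from the separated molecules, by 4.2 kcal/mol. For the products, this level returns a reaction energy of -17.6 kcal/mol in electronic energy between the separate, relaxed molecules of the two sides at B3LYP/def2-SVP//B3LYP-D3(BJ)/def2-SVP in the gas phase.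

One level is still to be asked. What does it make of the same four-atom exchange? Its barrier comes out as a barrier in electronic energy above the separated molecules at ωB97M-V/def2-TZVP//B3LYP-D3(BJ)/def2-SVP in the gas phase that comes to 59.1 kcal/mol. For the two sides of the step it has a reaction energy of -14.5 kcal/mol in electronic energy between the separate, relaxed molecules of the two sides at ωB97M-V/def2-TZVP//B3LYP-D3(BJ)/def2-SVP in the gas phase. How does its barrier stand against the level of the geometry? As computed, in electronic energy in the gas phase, the change from B3LYP-D3(BJ)/def2-SVP to ωB97M-V/def2-TZVP//B3LYP-D3(BJ)/def2-SVP raises the barrier, counted from the separated molecules, by 7.7 kcal/mol.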